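Read the groups at the reacting atoms straight off this drawing: `C[C:5](CC#N)=[CH2:2].Fc1c(F)c(F)c([C:6](=[O:4])[O:3][OH:10])c(F)c1F>>C[C@@:5]1(CC#N)[CH2:2][O:10]1.Fc1c(F)c(F)c([C:6]([OH:4])=[O:3])c(F)c1F`. The step drawn here, read from left to right, is an epoxidation of an alkene by a peracid (the Prilezhaev reaction).

What do you have on the left? One molecule is an alkene: C2 is a methylene end, joined by a double bond to C5, and C5 carries a methyl group and a cyanomethyl group. Its partner is the peracid: C6 carries a pentafluorophenyl ring, a double bond to O4 and a single bond to O3, and O3 is joined to O10, which bears H10.

What do you have on the right? Again two molecules. One is an epoxide, with a three-membered ring. C2, C5 and O10 are its ring atoms. The other is pentafluorobenzoic acid, in which the former H10 sits on O4.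

Which bonds are new? Three: C2-O10 and C5-O10, which close the ring, and H10-O4. Which are gone? Two: O10-O3 breaks, and O10-H10 breaks. You can see O10 leave O3 for the two alkene carbons, while H10 passes from O10 to O4.

What becomes of the double bonds? C2-C5 drops to a single bond. C6-O4 drops to a single bond, and O3-C6 rises to a double bond.

And what surrounds C5 in the epoxide? Its four neighbours are the methyl carbon, the cyanomethyl carbon, C2 and O10, and the drawing gives C5 a defined configuration. Beyond the ring, C2 carries two hydrogens.

All energies are electronic energies in the gas phase; one set of geometries, optimised at B3LYP-D3(BJ)/def2-SVP, serves both levels; reaction energies are differences between the separate, relaxed molecules of the two sides. This step's reaction energy is -50.9 kcal/mol at B3LYP-D3(BJ)/def2-SVP and -47.9 kcal/mol at B3LYP-D3(BJ)/def2-TZVP, a shift of +3.0 kcal/mol. Among the 503 steps counted for this class, the shift has a median of +2.8 kcal/mol, eight of ten from +2.3 kcal/mol to +3.4 kcal/mol; this step is among those counted and lies inside that span. For a further step of this class, the reaction energy at B3LYP-D3(BJ)/def2-TZVP is estimated as the one at B3LYP-D3(BJ)/def2-SVP plus 2.8 kcal/mol, allowing 0.6 kcal/mol (how far that span reaches from its median); what the margin covers is the shift's spread among the counted steps, not the error of either level. Worked on this step, -50.9 kcal/mol plus 2.8 kcal/mol makes -48.1 kcal/mol; at B3LYP-D3(BJ)/def2-TZVP the calculation gives -47.9 kcal/mol, 0.2 kcal/mol away, inside the margin.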